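In `[H]/N=[CH:5]\[NH:7]/[C:3](N)=[C:4](\C)N>>[H]/N=[CH:5]\[C@@:4](C)(N)/[C:3](N)=[N:7]/[H]`, the bond to be made is C4-C5 and the bond to be broken is N7-C5. By its class are meant the steps of two public data sets, computed anew, that share its pattern of bonds formed, broken and changed in order between the same elements. The reactant is an open chain. Its backbone begins at an imine nitrogen that carries one hydrogen and is joined by a double bond to C5. A single bond links C5 to N7, a further single bond links N7 to C3, and a double bond links C3 to C4. C5 bears one hydrogen and N7 bears one hydrogen. C3 carries an amino group, while C4 carries an amino group and a methyl group, so neither end of the carbon-carbon double bond bears a hydrogen. The imine unit, made up of C5 and its nitrogen, therefore stands on N7, and C4 lies two bonds away from N7 along the chain. In the step this unit shifts from nitrogen to carbon: C4-C5 forms, N7-C5 breaks, N7-C3 rises to a double bond and C3-C4 drops to a single bond. No hydrogen changes its place, and the amino groups and the methyl group stay on the atoms that bear them. The product is again an open chain. Its new carbon-carbon bond makes C4 a stereocentre bearing four different groups: methyl, amino, the imine carbon C5 and C3, with one configuration drawn. C3 now bears its amino group and a double bond to N7, which retains its hydrogen. At the saddle point, the reacting atoms C3, C4, C5 and N7 form a ring of four atoms. On geometries from B3LYP-D3(BJ)/def2-SVP throughout: electronic energies in the gas phase, with barriers from the minimum at the reactant end of the path. 53.7 kcal/mol at B3LYP/def2-SVP, 53.0 kcal/mol at B3LYP-D3(BJ)/def2-SVP: this step's barrier moves by -0.7 kcal/mol between the two. That move has a median of -0.1 kcal/mol in its class (196 steps computed alike) and runs from -1.3 kcal/mol to +0.7 kcal/mol in eight of ten: this step lies inside that span. A small median move, -0.1 kcal/mol: what counts on a next step of this class computed alike is the allowance, 1.2 kcal/mol around the barrier at B3LYP/def2-SVP with the median added: it held in eight of ten or more of these steps. For this step too the sum came within the allowance: 53.6 kcal/mol, 0.6 kcal/mol from its barrier at B3LYP-D3(BJ)/def2-SVP; with nothing added the two barriers lie 0.7 kcal/mol apart; this step is itself among the 196 steps counted.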